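`CC(C)C[C:8]1=[CH:9][CH:3]=[CH:7][C@@H:2]1[SiH3:1]>>CC(C)C[C:8]1([SiH3:1])[CH:9]=[CH:3][CH:7]=[CH:2]1`

`CO[C:8]1=[CH:9][CH:3]=[CH:7][C@@H:2]1[SiH3:1]>>CO[C:8]1([SiH3:1])[CH:9]=[CH:3][CH:7]=[CH:2]1`

One class holds both reactions shown: taken from left to right as drawn, either one is a [1,5]-sigmatropic shift of a silyl group around a cyclopentadiene ring.

The single change between the two structures: the group on C8, an isobutyl group in the isobutyl member and a methoxy group in the methoxy member. The bond changes are the same in both members, so I note them once. Left-hand side: a five-membered carbon ring of C2, C7, C3, C9 and C8, with double bonds at C8-C9 and C3-C7. C2 is the saturated ring carbon, and it carries a hydrogen and the silyl group, Si1. Right-hand side: C8 is now the saturated ring carbon, carrying Si1 and the varied group, and C2 carries its hydrogen and no silicon. New on the right: the Si1-C8 bond. Gone from the left: the Si1-C2 bond. In the ring, C2-C7 and C9-C3 each rise to a double bond, and C8-C9 and C3-C7 each drop to a single bond. Position of the varied group: on the left-hand side it stands on C8, an atom whose bonds change, and C8 is next to C2, the carbon holding Si1. On the right-hand side it stands on C8 as well, the very carbon that now holds Si1.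

One definition serves both members: right-hand side less left-hand side, taken between the reactant and the product, each at its lowest located minimum; only the level changes; the reaction energies stay electronic and in the gas phase; the same structures, those optimised at B3LYP-D3(BJ)/def2-SVP, are used at both levels; reaction energies are ranked with their signs, the more negative being the lower, and not ranked at 1.0 kcal/mol or less apart.

The reaction energies at M06-2X/def2-TZVP are 3.5 kcal/mol (the isobutyl member) and 14.5 kcal/mol (the methoxy member), so that the isobutyl member lies 11.0 kcal/mol lower.

For the reaction energy at ωB97M-V/def2-TZVP the calculation returns 3.5 kcal/mol for the isobutyl member and 14.1 kcal/mol for the methoxy member: a difference of 10.6 kcal/mol, and the isobutyl member lies lower.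

Run the methoxy member's reaction forwards and the isobutyl member's backwards, on paper: the energy of that exchange is the methoxy member's reaction energy less the isobutyl member's.

The step from M06-2X/def2-TZVP to ωB97M-V/def2-TZVP changes the reaction energy of the isobutyl member by 0.0 kcal/mol and that of the methoxy member by -0.4 kcal/mol; the difference was +11.0 kcal/mol and becomes +10.6 kcal/mol: a change of 0.4 kcal/mol.

For 132 pairs from 107 reactions of the class, a reaction energy shifts by 0.4 kcal/mol in the median, a difference by 0.3 kcal/mol (sizes only); eight in ten differences change by 0.6 kcal/mol at most; of 114 pairs with a lower member at M06-2X/def2-TZVP, that member is still the lower at ωB97M-V/def2-TZVP in 111, the other one in none, and the call is too close in 3; that count includes this pair.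

For a pair of the class that was not counted, take the difference as it stands at M06-2X/def2-TZVP and use that value at ωB97M-V/def2-TZVP: eight pairs out of ten stay within 0.6 kcal/mol; the ranking is kept in 111 of 114 ranked pairs; for a single reaction energy the median shift is 0.4 kcal/mol, above the difference's 0.3 kcal/mol yet under two times that; the 0.6 kcal/mol reflects how the differences scatter, not how accurate either level is.

For this pair the rule is off by 0.4 kcal/mol, a miss within the 0.6 kcal/mol that covers eight pairs in ten; the ranking is the same both times: the isobutyl member lies lower at M06-2X/def2-TZVP and at ωB97M-V/def2-TZVP.

How often such an estimate holds was counted on some computed cases of the class; for further cases it may hold less often.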